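`CC[C:1](CC)([CH2:9]C(F)F)[S@@:4](C)=[O:5]`

A: Read the reactant first. C1 carries two ethyl groups, the sulfur S4 and the carbon C9. S4 carries a methyl group and the oxygen O5, and it is drawn with a double bond to O5. C9 carries H9, a second hydrogen and a difluoromethyl group.

B: C1 bears no hydrogen. H9 sits one atom away from it, on C9. What does the step do with these atoms?

A: The step runs as `CC[C:1](CC)([CH2:9]C(F)F)[S@@:4](C)=[O:5]>>CC[C:1](CC)=[CH:9]C(F)F.C[S:4][OH:5]`

A: The step drawn here, read from left to right, is a sulfoxide syn elimination.

B: Which bonds does the drawing change?

A: H9-O5 forms. H9-C9 breaks, and C1-S4 breaks. C9-C1 rises to a double bond, and S4-O5 drops to a single bond.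

B: And what is left on each side of the arrow?

A: One molecule gives two. One of them holds C1 and C9, with both ethyl groups and the difluoromethyl group. The other holds S4 with its methyl group and O5, and the former H9 now sits on O5.

B: S4 and O5 stay bonded on both sides of the arrow, and the methyl group stays on S4. Now let us go along the path, with the terms fixed.

A: What follows is electronic energy at B3LYP-D3(BJ)/def2-SVP in the gas phase, with each barrier counted from the minimum at the reactant end of the path, wherever nothing else is named. The bond orders are of Wiberg's kind, in the IAO basis.

B: Take the three bonds by their labels: H9-O5, H9-C9 and C1-S4.

A: 4% of the way along the stretch of the path in which the bonds change, the electronic energy at B3LYP-D3(BJ)/def2-SVP in the gas phase lies 6.9 kcal/mol above the minimum at the reactant end of the path; H9-O5 measures 1.91 Å (bond order 0.07), H9-C9 measures 1.11 Å (0.86), C1-S4 measures 2.08 Å (0.71).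

B: Where does the transition state lie?

A: The transition state comes at 50% of the stretch of the path in which the bonds change.

B: How high does it stand?

A: The path has a barrier that comes to 19.7 kcal/mol above the minimum at the reactant end of the path, in electronic energy at B3LYP-D3(BJ)/def2-SVP in the gas phase. Right beside it stands a barrier that comes to 30.7 kcal/mol above the minimum at the reactant end of the path, in electronic energy at ωB97M-V/def2-TZVP//B3LYP-D3(BJ)/def2-SVP in the gas phase.

B: How far have the bonds come there?

A: Judged by how far the bond changes have come at the transition state, 52% on average (under 40% early, over 60% late), the transition state is central; the per cent of the stretch says where it lies on the way, which is another measure.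

B: Do the bonds change together or one after the other?

A: Along the path H9-C9 and H9-O5 change together. H9-O5, H9-C9 and C1-S4 are about equally far along at the transition state.

B: Now beyond the transition state. Look again at H9-O5, H9-C9 and C1-S4.

A: 74% of the way along the stretch of the path in which the bonds change, the electronic energy at B3LYP-D3(BJ)/def2-SVP in the gas phase lies 11.9 kcal/mol above the minimum at the reactant end of the path; H9-O5 measures 1.00 Å (bond order 0.74), H9-C9 measures 1.78 Å (0.12), C1-S4 measures 2.69 Å (0.13). The path goes on beyond the point at 74% of that stretch: the energy there is still 8.3 kcal/mol above the minimum at the product end of the path. The calculation gives a reaction energy that comes to 3.6 kcal/mol between the minima at the two ends of the path, in electronic energy at B3LYP-D3(BJ)/def2-SVP in the gas phase. Oxidised sulfur needs a larger basis than def2-SVP. This step's reaction energy is better taken from ωB97M-V/def2-TZVP, which on the same geometries gives +11.4 kcal/mol.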